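Both paths start from one structure, `[H]/[N:3]=[C:1](/N)[CH:4]=[O:7]`. In its labelled form, `N/[C:1](=[N:3]/[H])[CH:4]=O`, C1 carries an amino group, a double bond to the nitrogen N3 and a single bond to the formyl carbon C4, and N3 carries the hydrogen H3. The oxygen of the formyl group is O7, as `[H]/[N:3]=[C:1](/N)[CH:4]=[O:7]` marks it. The paths differ in what reaches C4: H3 on path 2, N3 on path 1.

Path 2 is `N/[C:1](=[N:3]/[H])[CH:4]=O>>N[C:1]#[N:3].O=[CH2:4]`. H3 moves from N3 to C4: C4-H3 forms, N3-H3 breaks and C1-C4 breaks. C1-N3 is drawn double at the start and triple in `[N:3]#[C:1]N`, and the molecule comes apart into `[N:3]#[C:1]N` and `[CH2:4]=O`. C4 ends with two hydrogens and its oxygen, and C1 ends with the amino group and N3.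

Path 1 is `[H]/[N:3]=[C:1](/N)[CH:4]=[O:7]>>N[C:1]12[O:7][CH:4]1[NH:3]2`. Here the atoms stay in one molecule, `N[C:1]12[NH:3][CH:4]1[O:7]2`. C1 and C4 each take a new partner from the other's double bond: N3 reaches C4, and O7 reaches C1. C4-N3 forms, C1-O7 forms, C4-O7 drops to a single bond and C1-N3 drops to a single bond.

In both, the reacting atoms form a ring of four atoms at the transition state: C1, N3, H3 and C4 on path 2, and C1, N3, C4 and O7 on path 1.

Bond orders are Wiberg bond orders in the IAO basis and charges are IAO charges, at B3LYP-D3(BJ)/def2-SVP. With that in hand, three questions stand open. How far have the changing bonds come at each transition state? How high is each barrier? And what sets the two transition states apart?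

Start with path 2, where three bonds form or break around H3 and C4. The calculation finds C4-H3 at 1.24 Å and N3-H3 at 1.65 Å and C1-C4 at 1.60 Å at the transition state of path 2. On path 1 the two new bonds are the ones to look at. The optimised structure has C4-N3 at 1.57 Å and C1-O7 at 1.70 Å at the transition state of path 1.

How high is each barrier? Energies are given in electronic energy at ωB97M-V/def2-TZVP//B3LYP-D3(BJ)/def2-SVP in the gas phase, unless something else is named, and a barrier is counted from the minimum at the reactant end of the path. In the calculation, going from path 1 to path 2 raises the barrier in electronic energy above the minimum at the reactant end of the path at ωB97M-V/def2-TZVP//B3LYP-D3(BJ)/def2-SVP in the gas phase by 6.8 kcal/mol, from 83.0 kcal/mol to 89.8 kcal/mol. At ωB97M-V/def2-TZVP, path 1 is favoured over path 2, of the paths computed. Each of the two levels tried names a different path. Next comes a barrier of 85.6 kcal/mol in electronic energy above the minimum at the reactant end of the path at B3LYP-D3(BJ)/def2-SVP in the gas phase on path 2. Beside it stands a barrier of 87.5 kcal/mol in electronic energy above the minimum at the reactant end of the path at B3LYP-D3(BJ)/def2-SVP in the gas phase on path 1.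

What of the two ends of the paths? As computed, the reaction energy in electronic energy between the minima at the two ends of the path at ωB97M-V/def2-TZVP//B3LYP-D3(BJ)/def2-SVP in the gas phase on path 1, 79.9 kcal/mol, is higher than that on path 2, 19.8 kcal/mol.

Where along its path does each transition state stand? The transition state of path 2 is central, and the transition state of path 1 is late.

How does C1-C4 on path 2 stand against the two bonds to H3? N3-H3 is further along than C1-C4 at the transition state of path 2. Beside that, at the transition state of path 2, C1-C4 is less advanced than C4-H3.

Then the charges. C1 and N3 stand in both rings of reacting atoms. For N3 the calculation has N3 with a charge of -0.26 e at the transition state of path 2 and N3 with a charge of -0.44 e at the transition state of path 1. For C1, the charge on C1 at the transition state of path 1, 0.32 e, is more positive than that at the transition state of path 2, 0.22 e.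

Does the barrier go along with the charge on C1 at the transition state?

In this pair the lower barrier in electronic energy above the minimum at the reactant end of the path at ωB97M-V/def2-TZVP//B3LYP-D3(BJ)/def2-SVP in the gas phase goes with the more positive charge on C1 at the transition state.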